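At the reactant end of the path stands `N[c:9]1c[nH:5][c:3]([CH:7]=O)[cH:1]1`, with every bond still as drawn. It is a five-membered ring with one nitrogen, N5, which carries a hydrogen. C3, the ring carbon next to N5, bears the formyl group through its carbon C7. The ring neighbour of C3 on the other side is C1, which carries a hydrogen, and beyond C1 comes C9, the carbon with the amino group.

The product is `N[C:9]1=C[NH+:5]=[C-:3][CH:1]1[CH:7]=O`. Here the formyl carbon C7 sits on C1. C3 has nothing left outside the ring and is drawn with a negative formal charge, while N5 is drawn with a positive one. So the bond C7-C1 forms and the bond C3-C7 breaks. C3 and C1 are ring neighbours, so the formyl group moves by one position, and at the transition state the reacting atoms C1, C3 and C7 form a ring of three atoms.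

Three things are open. Where do the atoms stand, and what is the energy, at the start of the stretch in which the bonds change? Where on that stretch is the transition state, and what does the three-atom ring look like there? And does C7 let go of C3 and take hold of C1 in one motion or in sequence?

Two conventions come first. For energies, unless something else is named, an energy here is an electronic energy at B3LYP-D3(BJ)/def2-SVP in the gas phase, and a barrier is counted from the minimum at the reactant end of the path. For the bonds, the bond orders are of Wiberg's kind, in the IAO basis.

The place to look at the start of the stretch is C7 and its distances to the two ring carbons. In the calculation, 1% into the stretch of the path in which the bonds change, the electronic energy at B3LYP-D3(BJ)/def2-SVP in the gas phase stands at 32.9 kcal/mol above the minimum at the reactant end of the path; C7-C1 is 2.29 Å long (bond order 0.06), C3-C7 is 1.49 Å long (1.05).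

The next thing to watch is the top of the profile, and again the two distances from C7, one to each ring carbon, along with the two bond orders. How do they stand against each other there? At the saddle point, 53% into that stretch the energy stands at 67.0 kcal/mol; C7-C1 is 1.72 Å long (bond order 0.62), C3-C7 is 1.89 Å long (0.43).

How high is the climb? The path itself shows a barrier in electronic energy above the minimum at the reactant end of the path at B3LYP-D3(BJ)/def2-SVP in the gas phase that comes to 67.0 kcal/mol. A single-point energy on the same geometries yields a barrier in electronic energy above the minimum at the reactant end of the path at ωB97M-V/def2-TZVP//B3LYP-D3(BJ)/def2-SVP in the gas phase that comes to 63.0 kcal/mol.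

What remains is the question of sequence. Followed over the whole stretch by their bond orders, along the path C7-C1 and C3-C7 change together.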